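The bonds at stake in `CO[C:4]1=[CH:2][C@H:8](OC(F)(F)F)[C:3]1=O>>CO[C:4](/[CH:2]=[CH:8]/OC(F)(F)F)=[C:3]=O` are C3-C8, C3-C4, C2-C8 and C4-C2. C3-C8 breaks. C3-C4 rises to a double bond, C2-C8 rises to a double bond, and C4-C2 drops to a single bond. The four-membered ring as drawn carries a methoxy group on C4 and a trifluoromethoxy group on C8, and C3 holds the carbonyl oxygen. In the open chain, C3 is doubly bonded to both C4 and its oxygen, and C8 keeps its trifluoromethoxy group. As drawn, from left to right, this step is an electrocyclic ring opening of a cyclobutenone to a vinylketene.

Where does the geometry come from? The saddle point and the minima on both sides were optimised at B3LYP-D3(BJ)/def2-SVP. The levels B3LYP-D3(BJ)/6-31G(d), PBE0-D3(BJ)/def2-SVP and ωB97X-D/def2-TZVP are single points on those geometries.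

How high is the saddle point above the ring? For the energies, what follows is electronic energy at B3LYP-D3(BJ)/def2-SVP in the gas phase wherever nothing else is named, with each barrier counted from the reactant at its lowest located minimum. The geometry's own level gives the ring opening a barrier of 27.1 kcal/mol in electronic energy above the reactant at its lowest located minimum at B3LYP-D3(BJ)/def2-SVP in the gas phase.

What do the other levels give? With another basis set on the geometry's own functional, the calculation arrives at a barrier of 27.2 kcal/mol in electronic energy above the reactant at its lowest located minimum at B3LYP-D3(BJ)/6-31G(d)//B3LYP-D3(BJ)/def2-SVP in the gas phase. Another functional with the geometry's own basis set gives a barrier of 30.5 kcal/mol in electronic energy above the reactant at its lowest located minimum at PBE0-D3(BJ)/def2-SVP//B3LYP-D3(BJ)/def2-SVP in the gas phase. Where functional and basis set both differ, the ring opening has a barrier of 31.1 kcal/mol in electronic energy above the reactant at its lowest located minimum at ωB97X-D/def2-TZVP//B3LYP-D3(BJ)/def2-SVP in the gas phase.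

Now the product side: how does the open chain stand against the ring? The geometry's own level yields a reaction energy in electronic energy between the separate, relaxed molecules of the two sides at B3LYP-D3(BJ)/def2-SVP in the gas phase that comes to 10.4 kcal/mol. The other basis set yields a reaction energy in electronic energy between the separate, relaxed molecules of the two sides at B3LYP-D3(BJ)/6-31G(d)//B3LYP-D3(BJ)/def2-SVP in the gas phase that comes to 12.2 kcal/mol. The other functional yields a reaction energy in electronic energy between the separate, relaxed molecules of the two sides at PBE0-D3(BJ)/def2-SVP//B3LYP-D3(BJ)/def2-SVP in the gas phase that comes to 15.0 kcal/mol. The last of the levels yields a reaction energy in electronic energy between the separate, relaxed molecules of the two sides at ωB97X-D/def2-TZVP//B3LYP-D3(BJ)/def2-SVP in the gas phase that comes to 12.6 kcal/mol.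

How far does each barrier stand from the one at the geometry's own level? Taking the levels in the order used above, set against B3LYP-D3(BJ)/def2-SVP, B3LYP-D3(BJ)/6-31G(d)//B3LYP-D3(BJ)/def2-SVP moves the barrier, counted from the reactant at its lowest located minimum, by 0.1 kcal/mol, which counts as about the same, both in electronic energy in the gas phase. Next, set against B3LYP-D3(BJ)/def2-SVP, PBE0-D3(BJ)/def2-SVP//B3LYP-D3(BJ)/def2-SVP raises the barrier, counted from the reactant at its lowest located minimum, by 3.3 kcal/mol, both in electronic energy in the gas phase. Finally, set against B3LYP-D3(BJ)/def2-SVP, ωB97X-D/def2-TZVP//B3LYP-D3(BJ)/def2-SVP raises the barrier, counted from the reactant at its lowest located minimum, by 4.0 kcal/mol, both in electronic energy in the gas phase.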